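`C[SiH:4](C)[O:7]/[CH:2]=[CH:3]\[CH:8]=[N:9]\C1CC1`

The bond N9-Si4 has to form and the bond O7-Si4 has to break in the reaction `C[SiH:4](C)[O:7]/[CH:2]=[CH:3]\[CH:8]=[N:9]\C1CC1>>C[SiH:4](C)[N:9](C1CC1)/[CH:8]=[CH:3]\[CH:2]=[O:7]`. As drawn, from left to right, this step is a 1,5-shift of a silyl group from oxygen to nitrogen. The reactant `C[SiH:4](C)[O:7]/[CH:2]=[CH:3]\[CH:8]=[N:9]\C1CC1` is an open-chain imine with a silyl ether at its other end. Si4 bears two methyl groups and one hydrogen, and O7 links it to C2. C2 is doubly bonded to C3, C3 is singly bonded to C8, and C8 is doubly bonded to N9; each of these three carbons bears one hydrogen. N9 is the imine nitrogen, with a cyclopropyl group as its substituent, and it has no bond to silicon on this side. The product `C[SiH:4](C)[N:9](/[CH:8]=[CH:3]\[CH:2]=[O:7])C1CC1` is an aldehyde with a silylated enamine nitrogen at the other end of the chain. On this side C2-O7 rises to a double bond. O7 is a terminal carbonyl oxygen, bonded to no atom but C2. C3-C2 drops to a single bond, C8-C3 rises to a double bond, and N9-C8 drops to a single bond. N9 has three single bonds, to Si4, to C8 and to a carbon of the cyclopropyl ring. One set of geometries, optimised at B3LYP-D3(BJ)/def2-SVP, serves both levels; electronic energies in the gas phase are used throughout; reaction energies are differences between the reactant and the product, each at its lowest located minimum. This step's reaction energy is -0.3 kcal/mol at B3LYP-D3(BJ)/def2-SVP and 3.5 kcal/mol at B3LYP-D3(BJ)/def2-TZVP, a shift of +3.8 kcal/mol; the two levels give the reaction energy opposite signs. Within the class, over 38 counted steps, the shift has its median at +1.5 kcal/mol; +1.1 kcal/mol to +2.2 kcal/mol holds eight of ten; this step, one of those counted, lies over that span. With a further step of this class in hand, add 1.5 kcal/mol to the value at B3LYP-D3(BJ)/def2-SVP, and the result estimates that step's reaction energy at B3LYP-D3(BJ)/def2-TZVP, allowing 0.7 kcal/mol, that span's farthest reach from its median; the margin tells how well the one level can stand in for the other in this class, not how accurate either is. Worked on this step, -0.3 kcal/mol plus 1.5 kcal/mol makes 1.2 kcal/mol; the calculation at B3LYP-D3(BJ)/def2-TZVP has 3.5 kcal/mol; the two values lie 2.3 kcal/mol apart, outside the margin; if the 1.5 kcal/mol is left out, the gap comes to 3.8 kcal/mol.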